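In `C[C:3](C)=[CH:8][CH2:6][O:4][S@@:2](=O)c1ccc(C#N)cc1>>C[C:3](C)([CH:8]=[CH2:6])[S:2](=O)(c1ccc(C#N)cc1)=[O:4]`, the bond to form is C3-S2 and the bond to break is C6-O4.

The step drawn here, read from left to right, is a [2,3] rearrangement of an allyl sulfinate to an allyl sulfone.

What is the reactant? It is an open chain that ends at sulfur. C3 carries two methyl groups and a double bond to C8, a carbon with one hydrogen. C8 is joined to the methylene carbon C6, and C6 is joined to O4, the oxygen that links the chain to S2. S2 holds O4, a second oxygen by a double bond, and a benzene ring with a cyano group para to the sulfur. S2 is drawn with a defined configuration.

What is the product? It is a sulfone with sulfur joined directly to carbon. C3 holds its two methyl groups, C8 and S2, and it bears no hydrogen. C8 and C6 make up a vinyl group with a methylene end. S2 holds two oxygens by double bonds, the benzene ring and C3, and no configuration is drawn at it.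

Which other bonds change as drawn? O4-S2 rises to a double bond. C3-C8 drops to a single bond, and C8-C6 rises to a double bond.

Which atoms make up the reacting ring at the saddle point? There, C3, C8, C6, O4 and S2 form a ring of five atoms.

The zero of every barrier is the reactant at its lowest located minimum; every barrier here is an electronic energy at B3LYP-D3(BJ)/def2-SVP; the geometries are those optimised in the gas phase, and a solvent model enters by single-point energies on them. This step has a barrier of 30.4 kcal/mol in the gas phase and one of 26.8 kcal/mol in a conductor-like polarizable continuum model of acetonitrile; the shift with the change of medium is -3.6 kcal/mol. Looking at all 98 counted steps of this class, the shift of the barrier has -3.2 kcal/mol as its median and -4.6 kcal/mol to -2.5 kcal/mol as the span of eight in ten; this step, itself counted, lies within that span. As for a further step of this class, take 3.2 kcal/mol off its barrier in the gas phase to estimate the one in the conductor-like model of acetonitrile, plus or minus 1.4 kcal/mol, the farthest that the span runs from its median; such a margin leaves the continuum model's own error aside. This step's barrier by the rule is 30.4 kcal/mol less 3.2 kcal/mol, which is 27.2 kcal/mol; in the conductor-like model of acetonitrile the calculation finds 26.8 kcal/mol, so that 0.4 kcal/mol lies between the two, inside the margin; the barrier in the gas phase, left as it is, lies 3.6 kcal/mol from the value computed in the conductor-like model of acetonitrile.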